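`CC(C)[C:3](=[O:6])[CH2:8][Si:7](C)(C)C>>CC(C)[C:3]([O:6][Si:7](C)(C)C)=[CH2:8]`

`C[Si:7](C)(C)[CH2:8][C:3](C1CC1)=[O:6]>>C[Si:7](C)(C)[O:6][C:3](C1CC1)=[CH2:8]`

One class holds both reactions shown: taken from left to right as drawn, either one is a 1,3-shift of a silyl group from carbon to oxygen.

The single change between the two structures is the group on C3: an isopropyl group in the isopropyl member, a cyclopropyl group in the cyclopropyl member. On the left-hand side of each reaction stands a ketone: C3 carries the carbonyl oxygen O6, and its neighbour C8, a methylene carbon, holds a trimethylsilyl group through Si7. On the right-hand side stands a silyl enol ether: O6 holds the silyl group, and C8 has become a terminal methylene end. Both members change the same bonds. The right-hand side has the Si7-O6 bond, which the left-hand side lacks, and the Si7-C8 bond is lost. C8-C3 rises to a double bond, and C3-O6 drops to a single bond. On both sides the changed group is bonded directly to C3, an atom whose bonds change: on the left-hand side C3 is the carbonyl carbon, on the right-hand side one end of the new double bond to C8. Si7 is not bonded to C3: C8 stands between them on the left-hand side, O6 on the right-hand side.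

Only the kind of energy changes; level and medium stay B3LYP-D3(BJ)/def2-SVP and the gas phase; the structures of reactants and products were optimised once, at B3LYP-D3(BJ)/def2-SVP, and their harmonic frequencies come from that level too; a reaction energy is, for both members, the difference between the reactant and the product, each at its lowest located minimum, left-hand side subtracted from right-hand side; which member has the lower, that is the more negative, reaction energy is said only for differences above 1.0 kcal/mol; in the zero-point-corrected energy each molecule's electronic energy is raised by the zero-point energy of its harmonic vibrations.

In electronic energy, -7.6 kcal/mol is computed as the reaction energy of the isopropyl member, -5.8 kcal/mol as that of the cyclopropyl member; the isopropyl member's reaction energy is the lower of the two, by 1.8 kcal/mol.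

The isopropyl member's reaction energy in the zero-point-corrected energy amounts to -7.7 kcal/mol, the cyclopropyl member's to -6.0 kcal/mol; the difference comes to 1.7 kcal/mol, and the lower value belongs to the isopropyl member.

Subtracting the isopropyl member's reaction energy from the cyclopropyl member's gives the energy of a formal exchange: the cyclopropyl member's reaction forwards, the isopropyl member's backwards.

The shifts from electronic energy to the zero-point-corrected energy are -0.1 kcal/mol (the isopropyl member) and -0.2 kcal/mol (the cyclopropyl member); the difference between the two changes by 0.1 kcal/mol, from +1.8 kcal/mol to +1.7 kcal/mol.

The count for this class covers 196 pairs built from 185 reactions: a pair's difference changes by a median of 0.2 kcal/mol, against 0.2 kcal/mol for a reaction energy alone, both as sizes; in eight pairs out of ten the change is 0.4 kcal/mol or less; of 145 pairs with a lower member in electronic energy, that member is still the lower in the zero-point-corrected energy in 143, the other one in none, and the call is too close in 2; this pair was itself counted.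

For one more pair from the class, the difference in the zero-point-corrected energy can be put equal to the one in electronic energy, a rule that is off by 0.4 kcal/mol or less eight times out of ten; the ranking is kept in 143 of 145 ranked pairs; here the difference is no steadier than a single reaction energy, whose median shift is 0.2 kcal/mol against 0.2 kcal/mol; the accuracy of the harmonic treatment is not what these counts test.

In this pair the difference changes by 0.1 kcal/mol, within the rule's 0.4 kcal/mol; and the isopropyl member keeps the lower reaction energy from electronic energy to the zero-point-corrected energy.

How often such an estimate holds was counted on some computed cases of the class; for further cases it may hold less often.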